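In the reaction as drawn, `C/[N+:5]([CH2-:7])=[CH:6]/C.CC[C:3]#[C:1]C>>CC[C:3]1=[C:1](C)[CH2:7][N:5](C)[C@@H:6]1C`, the azomethine ylide `C/[N+:5]([CH2-:7])=[CH:6]/C` carries a methyl group on the positively charged N5, and N5 is bonded to two carbons that react: the methylene end C7, which bears the negative charge and two hydrogens, and C6, which bears one hydrogen and a methyl group and is doubly bonded to N5. In the alkyne `CC[C:3]#[C:1]C`, C3 bears an ethyl group and C1 a methyl group. As drawn, from left to right, this step is a 1,3-dipolar cycloaddition of an azomethine ylide to an alkyne. Two bonds form: C6-C3 joins the methyl-bearing ylide carbon to the ethyl-bearing alkyne carbon, and C7-C1 joins the methylene end to the methyl-bearing alkyne carbon. The C6-N5 double bond drops to a single bond, and the C3-C1 triple bond becomes a double bond. The new five-membered ring of `CC[C:3]1=[C:1](C)[CH2:7][N:5](C)[C@@H:6]1C` holds one nitrogen and four carbons; N5 is a neutral amine nitrogen in it, and C6 is a stereocentre. B3LYP-D3(BJ)/def2-SVP, gas phase, for energies, geometries and harmonic frequencies alike; in this class two molecules meet at the saddle point, and both barriers count from the separated molecules. To the electronic barrier is added the change in zero-point energy, the energy that a molecule's vibrations keep even at absolute zero. On this step a correction of +1.9 kcal/mol links the electronic barrier, 2.1 kcal/mol, to the barrier with zero-point energy, 4.0 kcal/mol. Counted over 209 of the class's steps, the correction has a median of +1.2 kcal/mol; the middle four fifths reach from +0.7 kcal/mol to +1.6 kcal/mol; the step told here lies over that range. The electronic barrier of a further step, raised by 1.2 kcal/mol, estimates the barrier with zero-point energy; the margin, 0.5 kcal/mol, was enough for at least four in five counted steps. 2.1 kcal/mol plus 1.2 kcal/mol makes 3.3 kcal/mol; computed: 4.0 kcal/mol; the gap, 0.7 kcal/mol, lies outside the margin.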